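`Clc1ccc([C:8]#[N+:7][S-:1])cc1.C[C:5]#[CH:4]>>C[c:5]1[s:1][n:7][c:8](-c2ccc(Cl)cc2)[cH:4]1`

`Clc1ccc([C:8]#[N+:7][S-:1])cc1.c1csc([C:5]#[CH:4])c1>>Clc1ccc(-[c:8]2[n:7][s:1][c:5](-c3cccs3)[cH:4]2)cc1`

As drawn, from left to right, either reaction is a 1,3-dipolar cycloaddition of a nitrile sulfide to an alkyne.

The single change between the two structures is the group on C5: the methyl member has a methyl group there, and the 2-thienyl member has a thiophene ring, joined through the ring carbon next to its sulfur. In both members the nitrile sulfide is the same molecule. A para-chlorophenyl ring sits on C8, C8 is triple-bonded to N7, and N7 is singly bonded to S1; the drawing places a positive charge on N7 and a negative charge on S1. The partner in both members is a terminal alkyne. C4 is its end carbon and carries a hydrogen, C5 is its inner carbon, and a triple bond joins the two. Two bonds form in both members, C8-C4 and S1-C5, and the bond between N7 and S1 stays in place. The changed group stands directly on C5, one of the atoms that takes a new bond. Each product is an isothiazole, with a five-membered ring that holds one sulfur and one nitrogen. In that ring the para-chlorophenyl group remains on C8, C4 keeps its hydrogen, and C5, bonded to S1, bears the methyl group in the methyl member and the thiophene ring in the 2-thienyl member.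

Two barriers that lie 1.0 kcal/mol or less apart count as too close to call; a barrier means, for both members, the height above the separated molecules; both media are asked on one set of geometries, optimised in the gas phase; all barriers here are electronic energies from one level, B3LYP-D3(BJ)/def2-SVP.

The methyl member's barrier stands at 7.8 kcal/mol and the 2-thienyl member's at 6.9 kcal/mol in the gas phase; with 0.9 kcal/mol between the two, the barriers are too close to call.

For the methyl member the barrier in a conductor-like polarizable continuum model of acetonitrile is 10.5 kcal/mol, for the 2-thienyl member it is 9.2 kcal/mol: the two lie 1.3 kcal/mol apart, and the 2-thienyl member has the lower barrier.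

From the gas phase to the conductor-like model of acetonitrile the methyl member's barrier moves by +2.7 kcal/mol and the 2-thienyl member's by +2.3 kcal/mol; the gap between the two, counted as the 2-thienyl member's barrier less the methyl member's, changes from -0.9 kcal/mol to -1.3 kcal/mol, by 0.4 kcal/mol.

Among 312 counted pairs that 247 reactions of the class form, 2.4 kcal/mol is the median size of a barrier's move and 0.2 kcal/mol that of a gap's; eight of ten gaps move by 0.6 kcal/mol or less; among the 99 pairs with a called gap in the gas phase the order is the same in the conductor-like model of acetonitrile for 75, the other way round for none and too close to call for 24; this pair is among those counted.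

Where a further pair of the class comes in, the gap in the gas phase carries over to the conductor-like model of acetonitrile as it is, within 0.6 kcal/mol in eight cases of ten; against a gap's 0.2 kcal/mol, a barrier's own median move is 2.4 kcal/mol: twice as much or more; what is counted is how the change of medium carries through a pair, not the error of the continuum model.

This pair's own move of the gap, 0.4 kcal/mol, lies within the 0.6 kcal/mol of eight in ten; too close to call in the gas phase, the pair's order is called in the conductor-like model of acetonitrile: the 2-thienyl member has the lower barrier.

How often such an estimate holds was counted on some computed cases of the class; for further cases it may hold less often.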